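What could the forecaster see? The drawn structures, the bonds that change, the level and the medium. What could it not see? Any number from the calculation. I start where it started, with the drawing. The step runs `C[C@H](CC#N)[CH:2]=[O+:1][BH3-:3]>>C[C@H](CC#N)[CH2:2][O:1][BH2:3]`. As drawn, from left to right, this step is a hydride shift from boron to carbon in the Lewis adduct of a borane and a carbonyl compound. I read the left side. O1 is double-bonded to C2 and singly bonded to B3. O1 carries a positive formal charge and B3 a negative one. B3 holds three hydrogens, and H3 is one of them. C2 carries one hydrogen and a branched carbon chain that ends in a cyano group. Now the right side. H3-C2 forms. B3-H3 breaks. C2-O1 drops to a single bond. Both formal charges are gone, and the product is neutral.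

Now the forecaster's reasoning, in short. The forecaster reasoned that the dative bond from oxygen to boron would make C2 strongly electrophilic. It thought that the hydrogen on boron would already stand close to C2. It concluded that little reorganization would be needed and that the barrier should be low. The forecaster argued that the neutral product with its strong new bonds would make the step strongly downhill. It inferred that the transition state should come early. The breaking bond B3-H3 should be stretched only modestly at that point. The forming bond H3-C2 should still be long there.

I fix my questions now, one after the other: the saddle point, the energies, the lengths, the charges, the bond orders.

The calculation locates a saddle point with a single imaginary frequency of 251i cm-1. The path has a single stage. What moves in that mode? H3-C2 makes up 99% of the stretching of the two forming and breaking bonds in the imaginary mode. B3-H3 makes up 1% of the stretching of the two forming and breaking bonds in the imaginary mode.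

Energies are next. What follows is electronic energy at ωB97M-V/def2-TZVP on geometries from B3LYP-D3(BJ)/def2-SVP in the gas phase wherever nothing else is named, with each barrier counted from the reactant at its lowest located minimum. I want the two ends of the step before the climb. For the whole step I take a reaction energy in electronic energy between the separate, relaxed molecules of the two sides at ωB97M-V/def2-TZVP//B3LYP-D3(BJ)/def2-SVP in the gas phase that comes to -40.6 kcal/mol. Now the climb itself. The saddle point comes with a barrier in electronic energy above the reactant at its lowest located minimum at ωB97M-V/def2-TZVP//B3LYP-D3(BJ)/def2-SVP in the gas phase that comes to 12.5 kcal/mol. The blind forecast of 8.0 kcal/mol for the barrier in electronic energy above the reactant at its lowest located minimum at ωB97M-V/def2-TZVP//B3LYP-D3(BJ)/def2-SVP in the gas phase came out 4.5 kcal/mol too low.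

Lengths now. I take the breaking bond first. The path starts with B3-H3 at 1.22 Å at the reactant end of the path. Then comes B3-H3 at 1.24 Å at the transition state. The forecast of 1.35 Å for B3-H3 came out 0.11 Å too long.

The forming bond is next. The finished bond gives me a yardstick, H3-C2 at 1.11 Å at the product end of the path. Then I step back along the path to H3-C2 at 2.12 Å at the transition state. The forecast of 1.50 Å for H3-C2 came out 0.62 Å too short.

Charges and bond orders need a convention. The charges are IAO charges and the bond orders are of Wiberg's kind, in the IAO basis, at B3LYP-D3(BJ)/def2-SVP. Boron first. I note a charge of -0.25 e on B3 at the reactant end of the path, then a charge of -0.19 e on B3 at the transition state. The migrating hydrogen is next. Here I note a charge of -0.02 e on H3 at the reactant end of the path, then a charge of -0.03 e on H3 at the transition state. The receiving carbon comes third. I note a charge of 0.28 e on C2 at the reactant end of the path, then a charge of 0.32 e on C2 at the transition state.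

Now the bond orders, my last question. I read H3-C2 with a bond order of 0.05 and B3-H3 with a bond order of 0.89. Alongside them stand C2-O1 with a bond order of 1.56 and B3-O1 with a bond order of 0.50. How far has each changing bond come? H3-C2 stands at 3% of its change in bond order. B3-H3 stands at 7% of its change in bond order. On average the two forming and breaking bonds stand at 5% of their change in bond order. At the transition state, B3-H3 and H3-C2 are about equally far along. That leaves the look of the transition state. The blind forecast that the transition state would be early holds: the transition state is early.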